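`CO/[C:5]([C:4](=[OH+])[CH:8]=[CH2:2])=[CH:3]\F`

Fluorine and one hydrogen sit on C3, a methoxy group sits on C5, and C4 carries the protonated carbonyl oxygen in the structures of `CO/[C:5]([C:4](=[OH+])[CH:8]=[CH2:2])=[CH:3]\F>>CO[C:5]1=[C:4](O)[CH+:8][CH2:2][C@H:3]1F`.

The step drawn here, read from left to right, is a Nazarov cyclisation.

What is the reactant? It is a cation built on an open chain of five carbons, which run C2, C8, C4, C5, C3. The central carbon, C4, is double-bonded to an oxygen that holds one hydrogen and the formal positive charge. On one side of C4 stands C8, which bears one hydrogen and is double-bonded to the methylene carbon C2. On the other side stands C5, which bears the methoxy group and is double-bonded to C3.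

Which atoms meet? The two ends of the chain do: C2, with its two hydrogens, and C3, with its fluorine and hydrogen. No bond joins them in the reactant.

Which bonds change? C2-C3 forms, and it is the one new bond of the step; no bond breaks. C2-C8 drops to a single bond. C5-C3 drops to a single bond.

What is new in the product? The product holds a five-membered carbon ring. Its one double bond joins the carbon bearing the methoxy group to the carbon bearing a neutral hydroxyl group. The formal positive charge now stands on C8, and C3 is a stereocentre that bears the fluorine.

Geometries from B3LYP-D3(BJ)/def2-SVP; on them electronic energies in the gas phase, barriers from the reactant at its lowest located minimum. 18.0 kcal/mol at B3LYP-D3(BJ)/def2-SVP, 16.7 kcal/mol at ωB97M-V/def2-TZVP: this step's barrier moves by -1.3 kcal/mol between the two. Among the 130 steps of its class computed alike the median move is -1.2 kcal/mol; between -3.5 kcal/mol and +0.6 kcal/mol lie eight of ten: this step lies inside that span. A next step of this class computed alike: its barrier at B3LYP-D3(BJ)/def2-SVP plus the class's median, give or take 2.3 kcal/mol, is what to expect at ωB97M-V/def2-TZVP: it held in eight of ten or more of these steps. For this step the sum is 16.8 kcal/mol and the barrier at ωB97M-V/def2-TZVP 16.7 kcal/mol: 0.1 kcal/mol apart, within the allowance; without the median added the miss is 1.3 kcal/mol; this step is one of the 130 steps counted.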